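How high is the barrier for this hydrogen shift on rhodium? The answer begins at the drawing. `[RhH2+:7]<-1(<-[OH:3]C)(<-[CH:6](CC(=[O:1])[C@H]2CC[C@H]3CC(=O)C(=C)[C@]32O)=[CH2:2]1)(<-[P:8](C)(C)C)<-[P:4](C)(C)C>>[RhH+:7](<-[OH:3]C)(<-[P:8](C)(C)C)([C@@H:6](CC(=[O:1])[C@H]1CC[C@H]2CC(C([C@]21O)=C)=O)[CH3:2])<-[P:4](C)(C)C` The step is a hydride shift from a cationic rhodium dihydride to the end carbon of a bound alkene. The ligands on Rh7 at the start include two trimethylphosphine ligands and methanol. Beside them sit H7, a second hydride and the side-on alkene C6-C2, whose C6 carries a chain through the ketone carbon bearing O1 to a fused ring pair. The origin of both geometries and energies is a neural network potential, OrbMol v2. At the start the alkene is already lined up with the bond from Rh7 to H7. The system is a singly charged cation, taken without a counterion. Forms with the ligands rearranged were not computed. The forecaster worked blind. It saw the drawing, the kind of step and a note on the starting form, and no number.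

The forecaster reasoned that the positive charge made the alkene a good acceptor and that little reorganisation was needed, as H7 only had to slide onto the unhindered end carbon C2 while the metal kept its hold on the more substituted carbon C6. It judged hydride migration much easier than alkyl migration and looked for a low barrier, with some cost from the bulk of the phosphines and the tethered chain at C6. It found the energy balance of the step tighter, weighing the new carbon-hydrogen and metal-alkyl bonds against the lost metal-hydrogen bond and the lost hold on the alkene. The open site on the metal and the crowded secondary alkyl counted as a penalty, which it thought an agostic contact from the new methyl group or the ketone oxygen O1 leaning in could partly repay. It settled on a mildly downhill step. It placed the saddle early to central, with H7 still clearly attached to the metal.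

Now to the calculation. OrbMol v2 was fitted to ωB97M-V/def2-TZVPD; a small network trained at that level on like steps corrected the electronic energies. Electronic energies hold no zero-point energy, and a hydrogen moves in this step. Gas-phase electronic energy is meant, measured from the first minimum. The path crosses a saddle point 1.9 kcal/mol above the start. A single starting conformer lies behind the barrier. The forecast of 7.0 kcal/mol for the barrier proved 5.1 kcal/mol too high. The step ends 5.1 kcal/mol below its start and leaves a return barrier of 7.0 kcal/mol. The guess of -4.0 kcal/mol for end minus start was 1.1 kcal/mol too high. One barrier of the step, forward or back, lies near the method's error.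

The bonds around the metal tell the rest of the story. C2-H7 forms while Rh7-H7 and Rh7-C2 turn into an agostic contact. At the transition state Rh7-H7 is 1.61 Å; it is 1.56 Å before the step and 1.90 Å after the step. On Rh7-H7 in the transition state the forecaster named 1.68 Å, which is 0.07 Å too long. Rh7-C2 reads 2.24 Å at the transition state, against 2.25 Å before the step and 2.36 Å after the step, and at the saddle point Rh7-C6 is 2.17 Å, after the step 2.08 Å. C6-C2 measures 1.42 Å at the saddle point, against 1.38 Å before the step and 1.51 Å after the step. Before the step the angle Rh7-H7-C2 is 76°, at the transition state about 90°, after the step 98°. Rh7-P8 measures 2.33 Å in the transition state, against 2.37 Å before the step and 2.22 Å after the step, and Rh7-P4 runs from 2.28 Å through 2.31 Å at the saddle to 2.37 Å. After the step C2-H7 reads 1.17 Å. The saddle-point length of C2-H7 is left out, as the method fixes it less well. At the end H7 and C2 are held by Rh7 in an agostic contact that is not drawn. The distance H3···O1 keeps the value 1.6 Å from start to end.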